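I start with the ring: at the saddle point of `C1CC1[N+:7](=[CH2:6])[O-:5].C[C:2](C)=[CH:3]OC(F)(F)F>>C[C:2]1(C)[O:5][N:7](C2CC2)[CH2:6][C@@H:3]1OC(F)(F)F`, five reacting atoms stand in it, C2, C3, C6, N7 and O5. The step drawn here, read from left to right, is a 1,3-dipolar cycloaddition of a nitrone to an alkene. I read the partners next. C6 is a methylene end, double-bonded to N7. N7 carries the positive formal charge and a three-membered carbon ring. O5 carries the negative formal charge. C3 holds the trifluoromethoxy group and one hydrogen. C2 holds two methyl groups. Two bonds form: C6-C3 and O5-C2. C6-N7 drops to a single bond. C3-C2 drops to a single bond. The saddle point is endo, with the trifluoromethoxy group as reference.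

I fix the geometry now. The saddle point and the minima on both sides were optimised at B3LYP-D3(BJ)/def2-SVP, and every other level is a single point on those structures. Three questions stay open. How high is the barrier at the geometry's own level? What do the other two levels give? How far does each differ from the geometry's own?

Unless the sentence names something else, read every energy as electronic energy at B3LYP-D3(BJ)/def2-SVP in the gas phase and every barrier as measured from the separated molecules. I begin with the geometry's own level, where the calculation arrives at a barrier of 10.7 kcal/mol above the separated molecules, in electronic energy at B3LYP-D3(BJ)/def2-SVP in the gas phase. The next single point brings a barrier of 20.6 kcal/mol above the separated molecules, in electronic energy at B3LYP/6-31G(d)//B3LYP-D3(BJ)/def2-SVP in the gas phase. I move to the third level, and the climb comes out as a barrier of 12.9 kcal/mol above the separated molecules, in electronic energy at ωB97X-D/def2-SVP//B3LYP-D3(BJ)/def2-SVP in the gas phase.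

Now I turn to the far end of the step, the relaxed product. I keep the same order of levels. The geometry's own level has a reaction energy of -31.7 kcal/mol between the separate, relaxed molecules of the two sides, in electronic energy at B3LYP-D3(BJ)/def2-SVP in the gas phase. The second level has a reaction energy of -25.3 kcal/mol between the separate, relaxed molecules of the two sides, in electronic energy at B3LYP/6-31G(d)//B3LYP-D3(BJ)/def2-SVP in the gas phase. The third has a reaction energy of -38.9 kcal/mol between the separate, relaxed molecules of the two sides, in electronic energy at ωB97X-D/def2-SVP//B3LYP-D3(BJ)/def2-SVP in the gas phase.

Back to the barrier, for the shifts. I hold each level against the geometry's own and keep the order once again. In electronic energy in the gas phase, the change from B3LYP-D3(BJ)/def2-SVP to B3LYP/6-31G(d)//B3LYP-D3(BJ)/def2-SVP raises the barrier, counted from the separated molecules, by 9.9 kcal/mol. For the third level, in electronic energy in the gas phase, the change from B3LYP-D3(BJ)/def2-SVP to ωB97X-D/def2-SVP//B3LYP-D3(BJ)/def2-SVP raises the barrier, counted from the separated molecules, by 2.2 kcal/mol.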